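`[CH:8]#[N+:3][O-:1].[CH2:9]=[S:7]`

The ring in which the bonds change has five atoms: C8, N3 and O1 from one molecule, C9 and S7 from the other, as drawn in `[CH:8]#[N+:3][O-:1].[CH2:9]=[S:7]>>[CH:8]1=[N:3][O:1][CH2:9][S:7]1`.

As drawn, from left to right, this step is a 1,3-dipolar cycloaddition of a nitrile oxide to a thiocarbonyl group.

Which molecules stand on each side? On the left is the nitrile oxide `[CH:8]#[N+:3][O-:1]`, a chain of C8, N3 and O1 with a positive formal charge on N3 and a negative one on O1. Beside it stands the thiocarbonyl compound `[CH2:9]=[S:7]`, with C9 doubly bonded to S7. On the right stands one uncharged molecule, the ring `C1=NOCS1`, which holds oxygen, nitrogen and sulfur.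

Which bonds are new? Two bonds form: C8-S7 closes one side of the ring, and O1-C9 closes the other.

Which bonds are gone? No pair of atoms bonded on the left stands apart on the right. C8-N3 drops from a triple to a double bond, and S7-C9 drops to a single bond. The formal charges on N3 and O1 are gone as well.

What sits at the reacting atoms? C8 carries one hydrogen and C9 carries two, and no other substituent stands at any of them.

For both reaction energies the reactant side's energy is taken off the product side's: a difference between the separate, relaxed molecules of the two sides; the class is one in which two molecules become one; the level is B3LYP-D3(BJ)/def2-SVP in the gas phase, for geometries and harmonic frequencies too; each species counts as an ideal gas at 1 atm, 298.15 K.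

A correction of +15.6 kcal/mol leads from this step's reaction energy of -43.0 kcal/mol in electronic energy to -27.4 kcal/mol in free energy.

Two molecules end as one, so free motion has turned into vibration: the entropy term alone comes to +12.3 kcal/mol; beside the entropy term stands +3.3 kcal/mol of zero-point energy and thermal enthalpy.

Taking every class together, over 22,021 computed steps in which two molecules become one, none larger than 28 non-hydrogen atoms, the corrections centre on a median of +18.1 kcal/mol, with four in five between +16.1 kcal/mol and +19.7 kcal/mol; a step of an unknown class can go by this: add 18.1 kcal/mol to its electronic reaction energy, give or take 2.0 kcal/mol. That count is mostly of cycloadditions, though, and a whole class of any kind can lie outside its margin, often at about 15 kcal/mol.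

In this class by itself 71 steps are counted: a median correction of +16.5 kcal/mol, with four in five from +15.3 kcal/mol to +18.0 kcal/mol; this step lies inside that range.

The class's rule gives a further step's reaction energy in free energy as its electronic reaction energy plus 16.5 kcal/mol, give or take 1.5 kcal/mol (how far that range reaches from its median); a margin here is on the correction alone, not on the reaction energy's own accuracy.

Worked on this step, the rule by the count of molecules gives -24.9 kcal/mol; computed: -27.4 kcal/mol; 2.5 kcal/mol apart, outside the count's margin of 2.0 kcal/mol.

By the class's rule the estimate is -43.0 kcal/mol plus 16.5 kcal/mol, or -26.5 kcal/mol: a gap of 0.9 kcal/mol to the computed -27.4 kcal/mol, inside that rule's margin of 1.5 kcal/mol; the nearer estimate is the class's.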